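Let us begin with what the forecaster could see, and what it could not. It saw the structures, the bonds that change, the level, the medium and what was asked. Of the calculation's numbers it saw nothing. Take the same seat yourself for a moment.

Here is the reaction as drawn: `CCOC(=O)[C:2](=[CH2:3])[C:7](C(=O)OC)=[N+:8]=[N-:9]>>CCOC(=O)[C:2]1=[C:7](C(=O)OC)[N:8]=[N:9][CH2:3]1`.

Read the left side with me. C3 is a terminal methylene carbon, doubly bonded to C2. C2 carries the ethyl ester group and is joined to C7, and C7 carries the methyl ester group and the diazo unit, N8 and N9, with the plus charge on N8 and the minus charge on N9. What changes on the way to the right side? C3-N9 forms. C2-C7 rises to a double bond, and C3-C2 and C7-N8 each drop to a single bond. N8-N9 is drawn as a double bond on both sides, so for that bond you will need the calculation. The product holds a five-membered ring, with a methylene group as one of its members.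

As drawn, from left to right, this step is a 1,5-electrocyclisation of a vinyldiazo compound to a 3H-pyrazole.

Now, how high is the barrier? The forecaster reasoned that the ester group on C7 should spread out the negative charge of the diazo carbon. That would make N9 less nucleophilic and would raise the barrier. The ester group on C2 was expected to polarise the alkene, with C3 as a good acceptor for N9, and that effect should compensate in part. The forecaster assumed that the reactant would first have to bring the diazo group and the alkene to the same side, a cost that would sit inside the barrier. It reasoned that doubly ester-substituted compounds of this kind should close on gentle warming, and it guessed its figure from that.

What about the new bond and the look of the transition state? The forecaster pictured a partial bond between C3 and N9. It judged the distance from where the two atoms would start in the closed arrangement and where they would end in the product, and it guessed a value from those two ends. It reasoned that a concerted closure of six electrons should have its transition state about midway along that coordinate. The forecaster concluded that the transition state should be central.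

Now turn to the calculation. Energies are given in free energy (low modes after Grimme, 1 atm) at ωB97M-V/def2-TZVP//B3LYP-D3(BJ)/def2-SVP in the gas phase, unless something else is named, and a barrier is counted from the reactant at its lowest located minimum. The path runs in one stage.

Start with the two ends of the step. The closure comes with a -4.2 kcal/mol reaction energy in free energy (low modes after Grimme, 1 atm) between the separate, relaxed molecules of the two sides at ωB97M-V/def2-TZVP//B3LYP-D3(BJ)/def2-SVP in the gas phase.

What do the surroundings do to the climb? Going from the gas phase to the SMD (solvation model based on density) continuum model of acetonitrile at B3LYP-D3(BJ)/def2-SVP, in electronic energy, lowers the barrier, counted from the reactant at its lowest located minimum, by 2.4 kcal/mol. And a second medium? Going from the gas phase to the SMD (solvation model based on density) continuum model of toluene at B3LYP-D3(BJ)/def2-SVP, in electronic energy, lowers the barrier, counted from the reactant at its lowest located minimum, by 1.2 kcal/mol.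

And the height of the barrier itself, across the methods tried? With the saddle point and the minima on both sides kept as optimised at B3LYP-D3(BJ)/def2-SVP, the barrier in free energy (low modes after Grimme, 1 atm) above the reactant at its lowest located minimum in the gas phase comes to 30.7 kcal/mol at B3LYP-D3(BJ)/def2-SVP, 33.4 kcal/mol at M06-2X/6-31G(d), 32.4 kcal/mol at ωB97X-D/def2-SVP, 31.1 kcal/mol at ωB97X-D/def2-TZVP and 30.4 kcal/mol at ωB97M-V/def2-TZVP. The blind forecast of 20.0 kcal/mol for the barrier in free energy (low modes after Grimme, 1 atm) above the reactant at its lowest located minimum at ωB97M-V/def2-TZVP//B3LYP-D3(BJ)/def2-SVP in the gas phase came out 10.4 kcal/mol too low.

Next, the new bond. The optimised structures give C3-N9 at 1.46 Å at the product end of the path and C3-N9 at 2.15 Å at the transition state. The forecast of 2.20 Å for C3-N9 came out 0.05 Å too long, which counts as a hit.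

How far has each bond come at the saddle point? The bond orders are of Wiberg's kind, in the IAO basis and the charges are IAO charges, at B3LYP-D3(BJ)/def2-SVP. The saddle point carries a C3-N9 bond order of 0.46 at the transition state and a C2-C7 bond order of 1.36. Beside these stand a C3-C2 bond order of 1.41 and an N8-N9 bond order of 2.14. C3-N9 stands at 43% of its change in bond order. As for where the transition state stands along the path, the blind forecast that the transition state would be central holds: the transition state is central.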